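In `C[C:8](=[O:3])[CH:2]=[C:10]=[O:1].C[C:6](c1ccccc1F)=[O:4]>>C[C:8]1=[CH:2][C:10](=[O:1])[O:4][C@:6](C)(c2ccccc2F)[O:3]1` two bonds have to form: O3-C6 and C10-O4. No bond breaks outright and no atom leaves. Four further bonds change as drawn. C8-C2 rises to a double bond. O3-C8 drops to a single bond, C2-C10 drops to a single bond, and C6-O4 drops to a single bond.

What does each partner bring to these bonds? `C[C:8](=[O:3])[CH:2]=[C:10]=[O:1]` is a chain running O3, C8, C2, C10, O1, with a methyl group on C8. O3 is double-bonded to C8, C8 is singly bonded to C2, and C2, C10 and O1 form a ketene unit linked by two double bonds. `C[C:6](=[O:4])c1ccccc1F` is a ketone: C6 is double-bonded to O4 and bears a methyl group and a phenyl ring with fluorine ortho to C6.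

Which atoms meet? O3 is the oxygen of the acetyl group, and it bonds to C6 of the ketone. O4, the oxygen of the ketone, bonds to C10, the central carbon of the ketene unit. Each partner offers two atoms to the new connections: O3 and C10 from one, C6 and O4 from the other.

What ring results? Walking round from C8 gives C2, C10, O4, C6, O3 and back to C8, six atoms in all, two of them oxygen. The product `C[C:8]1=[CH:2][C:10](=[O:1])[O:4][C@:6](C)(c2ccccc2F)[O:3]1` contains that ring. In it C8 keeps its methyl group and is double-bonded to C2, C10 carries O1 as a carbonyl oxygen beside the ring oxygen O4, and C6 holds O3, O4, the methyl group and the fluorinated phenyl ring. These are four different groups, and the drawing gives C6 one configuration.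

How high does the path reach on the way to this ring?

Energies are electronic, at B3LYP-D3(BJ)/def2-SVP; the barrier is counted from the complex of the two partners; each number in a solvent rests on single points at the gas-phase geometries and is set against the gas phase; 0.5 kcal/mol or less counts as about the same. The calculation finds a barrier of 8.6 kcal/mol in the gas phase for this step.

For acetonitrile, the conductor-like model raises the barrier by 1.3 kcal/mol; SMD raises it by 0.5 kcal/mol: the second counts as about the same as in the gas phase. For toluene, the conductor-like model raises the barrier by 0.7 kcal/mol; SMD lowers it by 0.2 kcal/mol: the second counts as about the same as in the gas phase. In the conductor-like model the barrier comes out 0.6 kcal/mol higher in acetonitrile than in toluene.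

Charges are IAO charges. The labelled atoms are, as drawn, O3 and C8 of the acetyl group, C2, C10 and O1 of the ketene unit, and C6 and O4 of the ketone; at them O3-C6 and C10-O4 form, C8-C2 rises to a double bond, O3-C8, C2-C10 and C6-O4 each drop to a single bond, and C10-O1 is drawn double on both sides. Signs aside, the labelled atoms bear about as much charge at the transition state as at the reactant end of the path. In every 100 steps computed alike whose labelled atoms bear about as much charge, signs aside, at the transition state, acetonitrile in the conductor-like model lowers the barrier in 47, raises it in 18 and leaves it about the same in 35: this step belongs to the 18 with the higher barrier; in SMD acetonitrile leaves this step's barrier about the same.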